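Notes to self on this step: `c1c(ccs1)-c1c2n(nc1)[c:4](c(-c1cscc1)cn2)[O-:1].[CH2:2]([Br:9])C=C>>s1cc(-c2cnc3n(ncc3-c3ccsc3)[c:4]2[O:1][CH2:2]C=C)cc1.[Br-:9]`.

The forecaster's first thought on seeing these structures was that O1 would be a poor nucleophile for an oxygen anion. It reasoned that the charge was spread from O1 through C4 into the fused ring, and that the ring nitrogens drew further density away. The forecaster argued that O1 would have to regain localized charge as it bonded. It expected that cost to put the barrier above that of a simple alkoxide. The forecaster reasoned that the allylic partner would offset part of this. It thought the vinyl group next to C2 would stabilize the transition state, and it judged C2 to be a primary, open center. Bromide was expected to be a good leaving group. The forecaster concluded that the weak nucleophile and the good electrophile would partly cancel in the barrier. For the geometry, the forecaster judged that a weakly basic nucleophile would push the transition state toward a looser departure of bromide. It expected a clear stretch of C2-Br9 there. It expected O1-C2 to lie beyond the length of a finished ether bond.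

The drawing shows a halide displacement at carbon by an aryloxide.

As drawn, C4 bears O1 in the substrate and C2 bears Br9 in the allyl bromide. O1-C2 forms and C2-Br9 breaks. In the product the allyl group is bonded to O1, and bromide stands apart as an ion.

Now the calculation. Behind the energies and geometries stands OrbMol v2, a neural network potential. The measure is gas-phase electronic energy, from the complex of both partners, save where noted.

How high is the climb? The calculation yields a barrier that comes to 22.5 kcal/mol. The blind forecast of 13.0 kcal/mol for the barrier lies 9.5 kcal/mol under the calculated value. The path started from a single starting conformer.

Next, how far the bonds have come. Bond orders (Wiberg) and charges were taken from GFN2-xTB. The saddle point carries an O1-C2 bond order of 0.42 at the transition state, beside a C2-Br9 bond order of 0.31. The bond from O1 into the ring appears as an O1-C4 bond order of 1.35. On the charges of the two partners, the substrate has given up charge at the transition state, and the allyl bromide has taken up charge at the transition state.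

Then the lengths, one bond at a time. The ether linkage in the optimised product has O1-C2 at 1.47 Å at the path's end. Its counterpart on the saddle point is O1-C2 measuring 1.87 Å at the saddle point. The guess of 2.00 Å for O1-C2 is 0.13 Å longer than the calculated value.

Now the bond to bromine. The reactant side has C2-Br9 at 1.98 Å at the path's start. The saddle point has a C2-Br9 distance of 2.73 Å in the transition structure. The guess of 2.36 Å for C2-Br9 is 0.37 Å shorter than the calculated value. The potential imitates ωB97M-V/def2-TZVPD.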